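Bonds to make and break in `[BH3-:9][NH3+:4].N#Cc1cccc([C:3](C(F)F)=[O:2])c1>>[BH2:9][NH2:4].N#Cc1cccc([C@H:3](C(F)F)[OH:2])c1`: H4-O2 and H9-C3 form, H4-N4 and B9-H9 break. The step drawn here, read from left to right, is a transfer of two hydrogens from an amine borane to a carbonyl group.

The left side holds two molecules. The amine borane `[BH3-:9][NH3+:4]` has B9 bonded to N4, with three hydrogens on each of these atoms: H9 is one of those on B9, H4 one of those on N4. As drawn, it carries a formal negative charge on B9 and a formal positive charge on N4, and the molecule as a whole is neutral. Its partner `N#Cc1cccc([C:3](=[O:2])C(F)F)c1` is a ketone. C3 is double-bonded to O2 and has two further neighbours, a difluoromethyl group and a benzene ring. That ring bears a cyano group meta to the ring carbon attached to C3.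

H9 passes from B9 to C3, and H4 passes from N4 to O2. C3-O2 drops to a single bond. On the right, `[BH2:9][NH2:4]` has two hydrogens on B9 and two on N4, three neighbours at each of these atoms, and no formal charges. The other product, `N#Cc1cccc([C@@H:3]([OH:2])C(F)F)c1`, is an alcohol: O2 now bears the former H4, and C3 has four different substituents, namely the former H9, O2, the difluoromethyl group and the cyano-substituted ring. C3 is a stereocentre there, drawn with one configuration.

The energies are electronic, in the gas phase; a reaction energy is the difference between the separate, relaxed molecules of the two sides; both levels are run on one set of geometries, from B3LYP-D3(BJ)/def2-SVP. The reaction energy of this step is -29.1 kcal/mol at M06-2X/def2-TZVP, -26.7 kcal/mol at ωB97M-V/def2-TZVP; that is a shift of +2.4 kcal/mol. Among the 296 steps counted for this class, the median shift is +2.3 kcal/mol, with eight of ten between +2.0 kcal/mol and +2.7 kcal/mol; among those counted, this step lies inside that span. For a further step in this class, add 2.3 kcal/mol to the value at M06-2X/def2-TZVP, and the result estimates that step's reaction energy at ωB97M-V/def2-TZVP, usually to within 0.4 kcal/mol, as far as that span reaches from the median; it is the shift's spread that the margin measures: how near either level comes to the true value is another matter. On this step: -29.1 kcal/mol plus 2.3 kcal/mol gives -26.8 kcal/mol; the value computed at ωB97M-V/def2-TZVP is -26.7 kcal/mol; the difference, 0.1 kcal/mol, is inside the margin.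

How often such an estimate holds was counted on some computed cases of the class; for further cases it may hold less often.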